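`C/[N:4]=[CH:7]/[CH:3]=[C:8](/[N+](=O)[O-])[CH3:5]>>C[NH:4]/[CH:7]=[CH:3]\[C:8]([N+](=O)[O-])=[CH2:5]`

`COc1cccc(/[C:8](=[CH:3]/[CH:7]=[N:4]/C)[CH3:5])c1>>COc1cccc([C:8](/[CH:3]=[CH:7]\[NH:4]C)=[CH2:5])c1`

The pair shown is made of two reactions of a single class: each time, from left to right as drawn, a [1,5] sigmatropic shift of hydrogen from a methyl group, cis to the imine carbon and facing the lone pair of nitrogen, to the nitrogen of a 1-azadiene, giving a dienamine.

Both reactions change bonds along the same chain of atoms, N4, C7, C3, C8 and C5, with a methyl group on N4. On the left-hand side of each stands an azadiene: C7 is double-bonded to N4, C8 is double-bonded to C3, and C5 is a methyl carbon that carries H5. On the right-hand side of each stands a dienamine: the former H5 is on N4, and C5 is a methylene end. The H5-N4 bond is new on that side, and the H5-C5 bond is gone. C5-C8 rises to a double bond, and so does C3-C7. C8-C3 drops to a single bond, and so does C7-N4. The one group that is changed stands on C8: the nitro member has a nitro group there, joined through its nitrogen, and the 3-methoxyphenyl member has a 3-methoxyphenyl ring, joined through a ring carbon. It stands on C8 on both sides, so it is on an atom whose bonds change, next to C3 and C5. N4 lies further off, beyond C3 and C7. In the 3-methoxyphenyl member the methoxy group is further off again, out on the ring.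

Which member has the lower, that is the more negative, reaction energy is said only for differences above 1.0 kcal/mol; neither the kind of energy nor the medium changes: each number is an electronic reaction energy in the gas phase; at neither level is a structure relaxed again: reactants and products stand as optimised at B3LYP-D3(BJ)/def2-SVP; either member's reaction energy is a difference between the reactant and the product, each at its lowest located minimum: right-hand side less left-hand side.

The nitro member has a reaction energy of 5.3 kcal/mol at M06-2X/def2-TZVP, the 3-methoxyphenyl member one of 3.1 kcal/mol: a difference of 2.2 kcal/mol, and the 3-methoxyphenyl member lies lower.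

At ωB97M-V/def2-TZVP, 6.3 kcal/mol is computed as the reaction energy of the nitro member, 3.7 kcal/mol as that of the 3-methoxyphenyl member; the two differ by 2.6 kcal/mol, with the 3-methoxyphenyl member the lower.

On paper, the 3-methoxyphenyl member's reaction forwards and the nitro member's backwards add up to an exchange, whose energy is the 3-methoxyphenyl member's reaction energy less the nitro member's.

The shifts from M06-2X/def2-TZVP to ωB97M-V/def2-TZVP are +1.0 kcal/mol (the nitro member) and +0.6 kcal/mol (the 3-methoxyphenyl member); with its sign, the difference is -2.2 kcal/mol before and -2.6 kcal/mol after the change, 0.4 kcal/mol apart.

For this class the count runs over 163 pairs, which draw on 135 reactions: 0.3 kcal/mol is the median size of a difference's change, 1.0 kcal/mol that of a reaction energy's shift; in eight pairs out of ten the change is 0.6 kcal/mol or less; ranking is possible at M06-2X/def2-TZVP for 125 pairs: at ωB97M-V/def2-TZVP the ranking comes out the same in 117, opposite in none, too close to call in 8; this pair was itself counted for the class.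

If a further pair from the class is to be judged, take the difference as it stands at M06-2X/def2-TZVP and use that value at ωB97M-V/def2-TZVP: eight pairs out of ten stay within 0.6 kcal/mol; of the 125 ranked pairs the ranking survives in 117; a difference changes by 0.3 kcal/mol in the median, a reaction energy on its own shifts by 1.0 kcal/mol: at least twice as much; the counts compare one setting with the other and give no verdict on either level.

Held against that rule, this pair's difference changes by 0.4 kcal/mol, within the rule's 0.6 kcal/mol; the 3-methoxyphenyl member stays the lower member, at M06-2X/def2-TZVP and at ωB97M-V/def2-TZVP.

How often such an estimate holds was counted on some computed cases of the class; for further cases it may hold less often.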